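Which bonds have to be made and broken in `CC(C)(OC(F)(F)F)[C:8]#[CH:9].Cl[B:3](Cl)[Cl:7]>>CC(C)(OC(F)(F)F)/[C:8](=[CH:9]/[Cl:7])[B:3](Cl)Cl`? C8-B3 and C9-Cl7 form, and B3-Cl7 breaks. The step drawn here, read from left to right, is a haloboration of an alkyne, boron and the halogen adding to one side over four centres. What are the two molecules? One is a terminal alkyne, `[CH:9]#[C:8]C(C)(C)OC(F)(F)F`: C8 and C9 are joined by the triple bond, C9 carries one hydrogen, and C8 carries a carbon with two methyl groups and a trifluoromethoxy group. The other, `Cl[B:3](Cl)[Cl:7]`, is boron trichloride: B3 carries three chlorine atoms, and Cl7 is the one for you to watch. Where does that chlorine go? It goes to C9, the terminal carbon, while B3 goes to the inner carbon, C8. The triple bond C8-C9 becomes a double bond in the product, `CC(C)(OC(F)(F)F)/[C:8](=[CH:9]/[Cl:7])[B:3](Cl)Cl`. There C8 bears the dichloroboryl group beside the ether-bearing carbon, C9 bears Cl7 and its hydrogen, and, as you can read from the drawing, Cl7 and B3 stand on the same side of the new double bond. Gas phase, electronic energies, barriers from the separated molecules; the geometries come from B3LYP-D3(BJ)/def2-SVP. From B3LYP/def2-SVP to B3LYP-D3(BJ)/def2-SVP this step's barrier goes from 22.7 kcal/mol to 12.6 kcal/mol: by -10.1 kcal/mol. The class's own record, 53 steps computed alike: a median move of -8.0 kcal/mol, eight of ten from -10.4 kcal/mol to -6.1 kcal/mol: this step lies inside that span. Take the barrier at B3LYP/def2-SVP of a next step computed alike and add the median of its class; the barrier at B3LYP-D3(BJ)/def2-SVP should lie within 2.4 kcal/mol of that: eight of ten or more of the counted steps lay inside. This step's own barriers, 22.7 kcal/mol at B3LYP/def2-SVP and 12.6 kcal/mol at B3LYP-D3(BJ)/def2-SVP, differ by 10.1 kcal/mol; the sum with the median, 14.7 kcal/mol, is 2.1 kcal/mol off, within the allowance. The 53 steps counted include this step.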